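In `C1CC1[C:8]#[N+:9][O-:1].C[C:4]#[CH:3]>>C[c:4]1[o:1][n:9][c:8](C2CC2)[cH:3]1` a cyclopropyl group sits on C8, the nitrile carbon of the nitrile oxide, and a methyl group sits on C4, the inner carbon of the alkyne. The terminal carbon C3 carries a hydrogen. The one change in this pair puts a dimethoxyboryl group on C4 in place of the methyl group, which gives the alkyne `COB(OC)[C:4]#[CH:3]`. In each member two new bonds form, C8-C3 and O1-C4. The varied group therefore stands directly on an atom that gains a bond.

The forecaster reasoned that the nitrile oxide would be a fairly nucleophilic partner, its highest occupied orbital meeting the lowest unoccupied orbital of the alkyne. A methyl group on the alkyne should be roughly neutral for this addition, or mildly deactivating. The forecaster argued that the empty p orbital on boron would stay conjugated with the triple bond despite the two oxygen lone pairs feeding into it. That conjugation should bring the lowest unoccupied orbital of the alkyne down. The forecaster expected the dimethoxyboryl member to have the lower barrier and guessed a figure for the gap.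

Unless something else is named, barriers are counted from the separated molecules and given in electronic energy, in the gas phase, at ωB97M-V/def2-TZVP//B3LYP-D3(BJ)/def2-SVP. On the direction of the effect, the blind forecast that the dimethoxyboryl member would have the lower barrier holds: the barrier in electronic energy above the separated molecules at ωB97M-V/def2-TZVP//B3LYP-D3(BJ)/def2-SVP in the gas phase for the dimethoxyboryl member, 10.5 kcal/mol, is lower than that for the methyl member, 14.0 kcal/mol. The blind forecast of 3.0 kcal/mol for the gap by which the dimethoxyboryl member would lie below the other, both barriers taken in electronic energy above the separated molecules at ωB97M-V/def2-TZVP//B3LYP-D3(BJ)/def2-SVP in the gas phase, came out 0.5 kcal/mol too small, which counts as a hit. Stated as a difference between the members, the barrier in electronic energy above the separated molecules at ωB97M-V/def2-TZVP//B3LYP-D3(BJ)/def2-SVP in the gas phase of the methyl member lies 3.5 kcal/mol above that of the dimethoxyboryl member.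

The reacting atoms form a ring of five atoms at the transition state of each member. The group stands on C4. The bond to ask about next is O1-C4. In the optimised structures, O1-C4 at the transition state of the methyl member, 2.41 Å, is shorter than that bond at the transition state of the dimethoxyboryl member, 2.51 Å. The other forming bond joins the terminal carbon C3 to the nitrile carbon C8. For that bond, C8-C3 at the transition state of the methyl member, 2.20 Å, is longer than that bond at the transition state of the dimethoxyboryl member, 2.14 Å.

Charge on the reacting carbons comes next. The bond orders are of Wiberg's kind, in the IAO basis and the charges are IAO charges, at B3LYP-D3(BJ)/def2-SVP. On C4, the carbon that bears the group, the charge on C4 at the transition state of the dimethoxyboryl member, -0.11 e, is more negative than that at the transition state of the methyl member, 0.02 e. At the terminal carbon, the charge on C3 at the transition state of the methyl member, -0.27 e, is more negative than that at the transition state of the dimethoxyboryl member, -0.22 e. The nitrile carbon completes the set: the charge on C8 at the transition state of the dimethoxyboryl member, 0.04 e, and that at the transition state of the methyl member, 0.03 e, are about the same. Along the path, the transition state is early in both members.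

Each product carries a five-membered ring in which O1 stays bonded to N9. At the end of the step, the reaction energy in electronic energy between the separate, relaxed molecules of the two sides at ωB97M-V/def2-TZVP//B3LYP-D3(BJ)/def2-SVP in the gas phase for the methyl member, -85.4 kcal/mol, is lower than that for the dimethoxyboryl member, -80.8 kcal/mol. A second pair of barriers completes the energies: the barrier in electronic energy above the separated molecules at B3LYP-D3(BJ)/def2-SVP in the gas phase for the methyl member, 10.1 kcal/mol, is higher than that for the dimethoxyboryl member, 5.4 kcal/mol.

Does the C8-C3 distance at the transition state go along with the barrier in this pair?

In this pair the lower barrier in electronic energy above the separated molecules at ωB97M-V/def2-TZVP//B3LYP-D3(BJ)/def2-SVP in the gas phase goes with the shorter C8-C3 distance at the transition state.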